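`O=[C:3]1[CH2:7][CH:4]=[CH:1][C@H:6](C2CCC2)[O:2]1>>O=[C:3]=[O:2].C1CC(/[CH:6]=[CH:1]\[CH:4]=[CH2:7])C1`

`O=[C:3]1[CH2:7][CH:4]=[CH:1][C@H:6](C2CCCC2)[O:2]1>>O=[C:3]=[O:2].C1CCC(/[CH:6]=[CH:1]\[CH:4]=[CH2:7])C1`

As drawn, from left to right, either reaction is a retro-hetero-Diels-Alder loss of carbon dioxide from a 3,6-dihydro-2-pyranone to a diene.

One group on C6 is all that separates the two structures: the cyclobutyl member carries a four-membered carbon ring there, the cyclopentyl member a five-membered carbon ring. Apart from that group, both starting materials are the same six-membered cyclic ester. Walk round the ring and you meet the carbonyl carbon C3, the methylene carbon C7, the alkene carbons C4 and C1, then C6 with its hydrogen and its carbon ring, and finally the ring oxygen O2, which closes back onto C3. Both reactions make the same bond changes. Two bonds break, C7-C3 and C6-O2, and no new bond joins atoms that were apart. C7-C4 and C1-C6 each rise to a double bond, and C4-C1 drops to a single bond. O2-C3 rises to a double bond, and with the carbonyl oxygen already on C3, this fragment leaves as carbon dioxide. The varied group sits directly on a reacting atom: C6 is an end of the breaking C6-O2 bond. The other product is a diene running C7, C4, C1, C6, with a methylene end at C7 and the intact carbon ring on C6.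

For either member a barrier is the height above the reactant at its lowest located minimum; the geometries come from B3LYP-D3(BJ)/def2-SVP for both levels; the kind of energy and the medium stay the same throughout: electronic energy, in the gas phase; no lower barrier is named where the two lie within 1.0 kcal/mol.

The cyclobutyl member comes to a barrier of 41.7 kcal/mol at B3LYP-D3(BJ)/def2-SVP, the cyclopentyl member to one of 43.4 kcal/mol; the gap is 1.7 kcal/mol, and the lower barrier is the cyclobutyl member's.

At B3LYP-D3(BJ)/def2-TZVP, the cyclobutyl member has a barrier of 38.8 kcal/mol and the cyclopentyl member one of 39.8 kcal/mol; at 1.0 kcal/mol apart the two are too close to call.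

From B3LYP-D3(BJ)/def2-SVP to B3LYP-D3(BJ)/def2-TZVP the cyclobutyl member's barrier moves by -2.9 kcal/mol and the cyclopentyl member's by -3.6 kcal/mol; taken as the cyclopentyl member's barrier less the cyclobutyl member's, the gap is +1.7 kcal/mol at B3LYP-D3(BJ)/def2-SVP and +1.0 kcal/mol at B3LYP-D3(BJ)/def2-TZVP, a move of 0.7 kcal/mol.

Over 387 counted pairs, made of 306 reactions of this class, the sizes of the moves have these medians: 3.0 kcal/mol for a barrier, 0.4 kcal/mol for a gap; for eight of ten gaps the move is 0.8 kcal/mol or less; the order that is called at B3LYP-D3(BJ)/def2-SVP, in 267 pairs, stands at B3LYP-D3(BJ)/def2-TZVP in 244, is turned round in none and is too close to call in 23; the count takes in this pair too.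

As for a further pair of this class, carry the gap over from B3LYP-D3(BJ)/def2-SVP to B3LYP-D3(BJ)/def2-TZVP unchanged and allow 0.8 kcal/mol, which covers eight cases of ten; a single barrier is another matter: its median move, 3.0 kcal/mol, is at least twice the gap's, 0.4 kcal/mol; these numbers leave aside how near either level comes to the truth.

This pair's own move of the gap, 0.7 kcal/mol, lies within the 0.8 kcal/mol that covers eight cases of ten; the cyclobutyl member has the lower barrier at B3LYP-D3(BJ)/def2-SVP; at B3LYP-D3(BJ)/def2-TZVP the two are too close to call.

How often such an estimate holds was counted on some computed cases of the class; for further cases it may hold less often.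

On the same geometries the more reliable ωB97M-V/def2-TZVP gives barriers of 48.3 kcal/mol for the cyclobutyl member and 49.7 kcal/mol for the cyclopentyl member.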